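`C[C:5](=[CH2:2])[CH2:6][N+:4](C)(C)[O-:9]`

Start at the nitrogen: N4 carries a formal plus charge, two methyl groups, the oxygen O9 with its formal minus charge, and the methylene carbon C6. C6 is bonded to C5, which bears a methyl group and a double bond to the terminal methylene C2. The step as drawn is `C[C:5](=[CH2:2])[CH2:6][N+:4](C)(C)[O-:9]>>C[C:5]([CH2:2][O:9][N:4](C)C)=[CH2:6]`. The step drawn here, read from left to right, is a [2,3]-Meisenheimer rearrangement of an allylic amine oxide. The C2-O9 bond forms and the C6-N4 bond breaks. In the same step, C2-C5 drops to a single bond and C5-C6 rises to a double bond. In the product, O9 links C2 to N4, both formal charges are gone, and C6 is the new terminal methylene. On geometries from B3LYP-D3(BJ)/def2-SVP throughout: electronic energies in the gas phase, with barriers from the reactant at its lowest located minimum. This step's barrier is 14.6 kcal/mol at B3LYP-D3(BJ)/def2-SVP and 16.8 kcal/mol at B3LYP-D3(BJ)/def2-TZVP: it moves by +2.2 kcal/mol. In its class 91 steps are computed alike, median move +2.3 kcal/mol; between +0.9 kcal/mol and +3.3 kcal/mol fall eight of ten moves: this step lies inside that span. The class's median added to the barrier at B3LYP-D3(BJ)/def2-SVP estimates the barrier at B3LYP-D3(BJ)/def2-TZVP for a next step computed alike, 1.4 kcal/mol being the allowance: of the steps counted, eight of ten or more bear that out. By themselves this step's two barriers differ by 2.2 kcal/mol; adding the median gives 16.9 kcal/mol and leaves 0.1 kcal/mol: within the allowance. None of the 91 steps counted is this step. This step's barrier is better taken from ωB97M-V/def2-TZVP, which on the same geometries gives 25.0 kcal/mol.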